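Let us put the two reactions side by side on the board and read the structures before anything else. On the left we draw `C=C/C=C/F`, on the right `C=CC=C`, and each meets the same partner, `CN=O`. The labels can be read from the fluoro reaction, `F/[CH:7]=[CH:9]/[CH:3]=[CH2:8].C[N:4]=[O:1]>>C[N:4]1[CH2:8][CH:3]=[CH:9][C@H:7](F)[O:1]1`, and from the hydrogen reaction, `[CH2:8]=[CH:3][CH:9]=[CH2:7].C[N:4]=[O:1]>>C[N:4]1[CH2:8][CH:3]=[CH:9][CH2:7][O:1]1`. Fluorine sits on C7, a terminal carbon of the diene; in the hydrogen member C7 is a plain methylene end. C8 is the other terminal carbon, and it is a methylene end in both drawings.

Now we mark what has to happen. C7-O1 forms, C8-N4 forms, and each product closes a six-membered ring holding C7, C9, C3, C8, N4 and O1. C3-C9 rises to a double bond, C8-C3 and C9-C7 drop to a single bond, and N4-O1 drops to a single bond. The group we changed stands directly on an atom that gains a bond.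

That leaves us with several open questions. How high is the barrier with fluorine on C7, set against a methylene end? Does the new bond at C7 look different at the saddle point? Does anything reach the other end, at C8? What happens to the charge on the carbon that carries the group? And where does each reaction end?

We begin with the barrier. What follows is electronic energy at ωB97M-V/def2-TZVP on geometries from B3LYP-D3(BJ)/def2-SVP in the gas phase wherever nothing else is named, with each barrier counted from the separated molecules. Across the pair, from the hydrogen member to the fluoro member the barrier in electronic energy above the separated molecules at ωB97M-V/def2-TZVP//B3LYP-D3(BJ)/def2-SVP in the gas phase goes down by 1.1 kcal/mol, from 21.9 kcal/mol to 20.8 kcal/mol.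

Next we look at the two saddle points. Charges are IAO charges and bond orders are Wiberg bond orders in the IAO basis, at B3LYP-D3(BJ)/def2-SVP. In the calculation the reacting atoms of each member form a ring of six atoms, and the shape is exo for each. The bond to ask about is the one on the carbon that bears the group: how long is C7-O1 in each member? C7-O1 at the transition state of the hydrogen member, 2.29 Å, is longer than that bond at the transition state of the fluoro member, 2.24 Å. Then we walk along the diene to its other end and put the same question to C8-N4. C8-N4 at the transition state of the hydrogen member, 1.93 Å, is shorter than that bond at the transition state of the fluoro member, 1.97 Å. How do the two new bonds stand against each other within one member? At the transition state of the hydrogen member, C8-N4 is further along than C7-O1. For the other member, at the transition state of the fluoro member, C8-N4 is further along than C7-O1. Where on the path do these saddle points sit? The transition state is early in both members.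

Now the charges, beginning at the substituted carbon. The charge on C7 at the transition state of the hydrogen member, -0.24 e, is more negative than that at the transition state of the fluoro member, 0.21 e. We move to the other reacting atoms, C8, N4 and O1, and here the two members are about the same in the charge on C8, the charge on N4 and the charge on O1, all at the transition state.

Back at the ends of the reaction, we compare the two six-membered rings with their starting molecules. The reaction energy in electronic energy between the separate, relaxed molecules of the two sides at ωB97M-V/def2-TZVP//B3LYP-D3(BJ)/def2-SVP in the gas phase for the fluoro member, -42.4 kcal/mol, is lower than that for the hydrogen member, -35.2 kcal/mol.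

We close with the barriers from the method that supplied the geometries: the barrier in electronic energy above the separated molecules at B3LYP-D3(BJ)/def2-SVP in the gas phase for the hydrogen member, 11.6 kcal/mol, and that for the fluoro member, 10.6 kcal/mol, are about the same.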